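A: Here is the cyclopentyl member as drawn: `C[C:8](=[O:3])/[CH:1]=[CH:2]\[O:5][C:6](=O)C1CCCC1>>C/[C:8]([O:3][C:6](=O)C1CCCC1)=[CH:1]/[CH:2]=[O:5]`. C6 is a carbonyl carbon that carries the cyclopentyl ring and is joined to O5. O5 sits on C2, C2 is double-bonded to C1, and C1 is joined to C8, which carries a methyl group and the ketone oxygen O3.

B: And the other member?

A: It is `C[C:8](=[O:3])/[CH:1]=[CH:2]\[O:5][C:6](=O)c1ccc(C(C)=O)cc1`, with the same chain from C2 to O3. The group on C6 is now 4-acetylphenyl, a benzene ring with an acetyl group para to C6. That is the one change.

B: Where does it sit relative to the bonds that change?

A: On C6 itself, the atom that changes partners. O3-C6 forms and O5-C6 breaks. In the same step C8-C1 rises to a double bond and C2-O5 rises to a double bond, while O3-C8 drops to a single bond and C1-C2 drops to a single bond.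

B: What would one expect of the two groups from the structures alone?

A: The forecaster reasoned that C6 would turn roughly tetrahedral at the transition state, with extra negative charge on its carbonyl oxygen. It reasoned that the 4-acetylphenyl ring would pull density away from C6 and would stabilize that charge. It expected the cyclopentyl group to donate mildly and to leave C6 a poorer electrophile. The forecaster judged that the electronic effect would decide the pair. It expected the 4-acetylphenyl member to have the lower barrier and put a figure on the gap.

B: Now the two barriers.

A: The level is ωB97M-V/def2-TZVP//B3LYP-D3(BJ)/def2-SVP in the gas phase and the energies are given in electronic energy, unless something else is named; a barrier is counted from the reactant at its lowest located minimum. The blind forecast that the 4-acetylphenyl member would have the lower barrier does not hold: the barrier in electronic energy above the reactant at its lowest located minimum at ωB97M-V/def2-TZVP//B3LYP-D3(BJ)/def2-SVP in the gas phase for the 4-acetylphenyl member, 20.0 kcal/mol, is higher than that for the cyclopentyl member, 16.7 kcal/mol.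

B: And the size of the gap?

A: The blind forecast of 2.5 kcal/mol for the gap by which the 4-acetylphenyl member would lie below the other, both barriers taken in electronic energy above the reactant at its lowest located minimum at ωB97M-V/def2-TZVP//B3LYP-D3(BJ)/def2-SVP in the gas phase, came out 5.8 kcal/mol too large.

B: Put as one difference between the members?

A: The barrier in electronic energy above the reactant at its lowest located minimum at ωB97M-V/def2-TZVP//B3LYP-D3(BJ)/def2-SVP in the gas phase of the cyclopentyl member lies 3.3 kcal/mol below that of the 4-acetylphenyl member.

B: The change sits on C6. Take O3-C6, then O5-C6, then the charges on O3, O5 and C6: what do the two transition states show?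

A: By bond order is meant the Wiberg bond order in the IAO basis, by charge the IAO charge, at B3LYP-D3(BJ)/def2-SVP. The two members are about the same in the share of its change in bond order that O3-C6 has made, the share of its change in bond order that O5-C6 has made, the charge on O3, the charge on O5 and the charge on C6, all at the transition state.

B: And the place of the transition state along the path?

A: The transition state is central in both members.

B: Where does the step end?

A: The cyclopentyl member ends at `C/[C:8](=[CH:1]/[CH:2]=[O:5])[O:3][C:6](=O)C1CCCC1` and the 4-acetylphenyl member at `CC(=O)c1ccc([C:6](=O)[O:3]/[C:8](C)=[CH:1]\[CH:2]=[O:5])cc1`, with the acyl group on O3 in both. The reaction energy in electronic energy between the separate, relaxed molecules of the two sides at ωB97M-V/def2-TZVP//B3LYP-D3(BJ)/def2-SVP in the gas phase for the 4-acetylphenyl member, 5.4 kcal/mol, is higher than that for the cyclopentyl member, 3.1 kcal/mol.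

B: What do the barriers look like at the geometry's own level?

A: The barrier in electronic energy above the reactant at its lowest located minimum at B3LYP-D3(BJ)/def2-SVP in the gas phase for the 4-acetylphenyl member, 18.9 kcal/mol, is higher than that for the cyclopentyl member, 14.8 kcal/mol.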